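The one bond to be made in `FC(F)(F)O[C:9](=[CH2:3])[N-:1][N+:6]#[C:5]c1ccccc1>>FC(F)(F)O[C:9]1=[N:1][N:6]=[C:5](c2ccccc2)[CH2:3]1` is C5-C3, which joins the two ends of an open chain, and no bond has to be broken. The reactant carries formal charges on two neighbouring nitrogen atoms: N1 is negative and N6 is positive. The chain runs from C3, a terminal methylene carbon, through C9, N1 and N6 to C5. C3 is double-bonded to C9, and C9 is joined to N1 by a single bond. C9 also bears the trifluoromethoxy group through its oxygen atom, which places that group one atom away from the reacting end at C3. At the other end, N6 is triple-bonded to C5, and the phenyl group stands directly on C5. With the new bond in place, C9-C3 drops to a single bond and N1-C9 rises to a double bond. C5-N6 goes from the triple bond of the drawing to a double bond. Both formal charges disappear. The product is a neutral five-membered ring with two adjacent nitrogen atoms and two carbon-nitrogen double bonds. In it, C3 is a methylene carbon bonded to both C5 and C9, and C5 has C3 and N6 as its neighbours in the ring.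

For this reaction's class there is a card (the numbers of one class's reactions, counted together), made from 34 reactions that we computed ourselves; as drawn, each is a 1,5-electrocyclisation of an N-vinyl nitrile imine; without exception they start from an N-vinyl nitrile imine with phenyl on the nitrile carbon and a group on the vinyl carbon that bears nitrogen. Electronic energies throughout, at ωB97M-V/def2-TZVP//B3LYP-D3(BJ)/def2-SVP in the gas phase; barriers are measured from the minimum at the reactant end of the path. The card's barriers have a median of 13.3 kcal/mol; eight of ten lie between 11.8 kcal/mol and 14.4 kcal/mol. Tried on its own members, each left out in turn, the median of the others misses the calculated barrier by 0.8 kcal/mol on the mean; 91% of these estimates lie within two kcal/mol. The other members' median gives this reaction 13.3 kcal/mol. The barrier that the calculation finds for this reaction is 13.7 kcal/mol. This barrier lies inside the span in which eight of ten of the card's barriers lie. The estimate missed by 0.4 kcal/mol, too low; that is smaller than the card's mean error of 0.8 kcal/mol. At the saddle point, the card has C5-C3 between 2.39 Å and 2.45 Å in eight of ten reactions and estimates 2.41 Å; calculated: 2.42 Å.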